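Which bonds change in the following step, what barrier does it have, and what is to be allowed for on a next step of its class? In `CC(=O)c1ccc([C@@H:8]2[CH:3]=[CH:4][CH2:7][S:1]2(=O)=O)cc1>>CC(=O)c1ccc(/[CH:8]=[CH:3]\[CH:4]=[CH2:7])cc1.O=[S:1]=O`, C8 carries an aryl ring with an acetyl group in the para position, and C8 is also bonded to S1, to the alkene carbon C3 and to one hydrogen. The step drawn here, read from left to right, is a cheletropic loss of sulfur dioxide from a 3-sulfolene to a diene.

The reactant holds a five-membered ring of S1, C8, C3, C4 and C7. S1 is a sulfonyl sulfur: it bears two oxygens and has two ring bonds, one to C8 and one to C7. C3 and C4 are joined by the one double bond of the ring, and each bears one hydrogen. C7 is a methylene carbon with two hydrogens and no substituent. C8 is the one stereocentre of the ring, drawn with a defined configuration, and the aryl group is the one substituent on the ring. The aryl ring stands between C8 and the acetyl group, and no bond in either of these groups changes.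

C8-S1 breaks and C7-S1 breaks in the same step, and the ring opens. S1 leaves with its two oxygens as free sulfur dioxide. C3-C4 drops to a single bond, C8-C3 rises to a double bond, and C4-C7 rises to a double bond. Every carbon keeps its hydrogens. In the product, C7 is a terminal methylene end, and C8 is an alkene carbon bearing the aryl group and one hydrogen, with the aryl group and C4 drawn cis across C8-C3.

The geometries come from B3LYP-D3(BJ)/def2-SVP; the barriers, electronic energies in the gas phase, count from the reactant at its lowest located minimum. The barrier of this step: 31.5 kcal/mol at M06-2X/def2-TZVP; 34.3 kcal/mol at ωB97M-V/def2-TZVP; the move, +2.8 kcal/mol. Among the 477 steps of its class computed alike the median move is +2.1 kcal/mol; between +1.7 kcal/mol and +2.7 kcal/mol lie eight of ten: this step lies over the upper end of that span. What to allow for on a next step of this class computed alike: 0.6 kcal/mol around the barrier at M06-2X/def2-TZVP with the class's median added, as in eight of ten or more of these steps. For this step the sum did not come within the allowance: 33.6 kcal/mol, 0.7 kcal/mol from its barrier at ωB97M-V/def2-TZVP.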